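`C/[C:1](C1OCCO1)=[S+:8]\[O-:2].C[C:7]#[CH:4]>>C[C@:1]1(C2OCCO2)[S:8][O:2][CH:4]=[C:7]1C`

`C/[C:1](C1OCCO1)=[S+:8]\[O-:2].FC(F)(F)[C:7]#[CH:4]>>C[C@@:1]1(C2OCCO2)[S:8][O:2][CH:4]=[C:7]1C(F)(F)F`

Read from left to right, both reactions drawn here are of one class: each is a 1,3-dipolar cycloaddition of a sulfine (a thiocarbonyl oxide) to an alkyne.

The single change between the two structures is the group on C7: a methyl group in the methyl member, a trifluoromethyl group in the trifluoromethyl member. The sulfine is the same molecule in both. Its C1 carries a methyl group and a dioxolane ring, attached through the ring carbon that stands between the two ring oxygens, and C1 is double-bonded to S8. S8 bears a positive formal charge and is bonded to O2, which bears a negative formal charge. The alkyne partner is terminal in both members: C4 carries a hydrogen atom, and C7 carries the varied group. Two bonds form, C1-C7 and O2-C4, and the drawing shows no bond breaking. C1-S8 drops to a single bond, and C7-C4 drops from a triple to a double bond. The varied group stands directly on C7, an atom that gains a bond, and C4, the other alkyne carbon, lies next to that atom. Each product is a five-membered ring of C1, S8, O2, C4 and C7, with both formal charges gone. In this ring C7 bears the varied group and is double-bonded to C4, C4 keeps its hydrogen atom, and C1 is a saturated ring carbon with its methyl group and its dioxolane ring.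

The zero of both barriers is the separated molecules; two barriers that lie 1.0 kcal/mol or less apart count as too close to call; all barriers here are electronic energies from one level, B3LYP-D3(BJ)/def2-SVP; the energies in both media rest on the geometries optimised in the gas phase. The barriers in the gas phase are 16.6 kcal/mol for the methyl member and 8.7 kcal/mol for the trifluoromethyl member, a gap of 7.9 kcal/mol with the trifluoromethyl member as the lower. For the methyl member the barrier in a conductor-like polarizable continuum model of toluene is 18.2 kcal/mol, for the trifluoromethyl member it is 10.6 kcal/mol: the two lie 7.6 kcal/mol apart, and the trifluoromethyl member has the lower barrier. The methyl member's barrier moves by +1.6 kcal/mol from the gas phase to the conductor-like model of toluene, the trifluoromethyl member's by +1.9 kcal/mol: the gap (the trifluoromethyl member's barrier less the methyl member's) goes from -7.9 kcal/mol to -7.6 kcal/mol and so moves by 0.3 kcal/mol. Across 562 counted pairs of 457 reactions in this class, the median size of a barrier's move is 1.6 kcal/mol, that of a gap's move 0.2 kcal/mol; 0.5 kcal/mol or less is the move of eight gaps in ten; where the gap is called in the gas phase, in 276 pairs, the order holds in the conductor-like model of toluene in 243, turns in none and is too close to call in 33; this pair is one of those counted. When a further pair of the class is taken up, what the gap is in the gas phase serves as the estimate in the conductor-like model of toluene, and eight of ten stay within 0.5 kcal/mol of that; the barriers themselves move at least twice as far: 1.6 kcal/mol in the median against 0.2 kcal/mol; how true the continuum model is lies outside these numbers. Worked on this pair: a move of 0.3 kcal/mol, within the allowance of 0.5 kcal/mol; the order of the two holds, with the trifluoromethyl member the lower in the gas phase as in the conductor-like model of toluene.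

How often such an estimate holds was counted on some computed cases of the class; for further cases it may hold less often.

The def2-SVP basis is too small for the bonds of oxidised sulfur. B3LYP-D3(BJ)/def2-SVP puts the gas-phase barriers too low: on the same geometries ωB97M-V/def2-TZVP gives 27.3 kcal/mol for the methyl member and 19.8 kcal/mol for the trifluoromethyl member.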